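`CC/[CH:8]=[N+:5](/C)[O-:3].CC[C:9]#[CH:4]`

Let us read the board from the left. C8 carries an ethyl group and one hydrogen, and it is double-bonded to N5, which carries a methyl group and a formal positive charge. O3 is bonded to N5 and bears a formal negative charge. In the other molecule C4 is the terminal alkyne carbon with its hydrogen, and C9, the internal alkyne carbon, carries an ethyl group. We write the whole step out: `CC/[CH:8]=[N+:5](/C)[O-:3].CC[C:9]#[CH:4]>>CC[C@H:8]1[N:5](C)[O:3][C:9](CC)=[CH:4]1`. As drawn, from left to right, this step is a 1,3-dipolar cycloaddition of a nitrone to an alkyne. We see that C8-C4 and O3-C9 form, C8-N5 drops to a single bond, and the product keeps a double bond between C9 and C4 inside a five-membered ring.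

Suppose we had only these structures. What would one say about the climb? The forecaster reasoned that every substituent was a simple alkyl group. It thought the nitrone had no conjugating group to lower its frontier orbital gap. The forecaster judged the alkyne unactivated too. It reasoned that alkynes were somewhat less reactive than alkenes toward nitrones. It reasoned that the forming ring would have to take up a linear-to-bent distortion. From all this the forecaster inferred one figure for the barrier. For the reaction energy, the forecaster reasoned that two pi bonds were traded for two sigma bonds. It thought the second pi bond of the triple bond relatively weak. The forecaster expected a clearly downhill reaction energy from that trade.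

Now we turn to the calculation. Unless something else is named, an energy here is an electronic energy at ωB97M-V/def2-TZVP on geometries from B3LYP-D3(BJ)/def2-SVP in the gas phase and a barrier is counted from the separated molecules. For our saddle point the calculation arrives at a 13.8 kcal/mol barrier at ωB97M-V/def2-TZVP//B3LYP-D3(BJ)/def2-SVP in the gas phase, in electronic energy, above the separated molecules. The blind forecast of 17.0 kcal/mol for the barrier in electronic energy above the separated molecules at ωB97M-V/def2-TZVP//B3LYP-D3(BJ)/def2-SVP in the gas phase turned out 3.2 kcal/mol too high.

But where do we start counting? The two partners also form a complex, and that minimum at the reactant end of the path is a zero of its own. From there the climb comes out as a 19.0 kcal/mol barrier at ωB97M-V/def2-TZVP//B3LYP-D3(BJ)/def2-SVP in the gas phase, in electronic energy, above the complex of the two partners. How far apart do the two zeros lie? Counted from the complex of the two partners the barrier in electronic energy at B3LYP-D3(BJ)/def2-SVP in the gas phase is 7.3 kcal/mol higher than counted from the separated molecules. The depth of the complex is no sharp number here: in a double-zeta basis close partners borrow each other's basis functions, and that lowers both the complex and the transition state by a few kcal/mol against the separated molecules.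

Let us now keep the geometries and change the method. On the geometries optimised at B3LYP-D3(BJ)/def2-SVP, the saddle point's and those of the minima on both sides, the barrier in electronic energy above the separated molecules in the gas phase comes to 9.1 kcal/mol at B3LYP-D3(BJ)/def2-SVP, 14.7 kcal/mol at B3LYP/6-31G(d), 8.1 kcal/mol at B3LYP-D3(BJ)/6-31G(d), 15.3 kcal/mol at M06-2X/def2-TZVP and 13.8 kcal/mol at ωB97M-V/def2-TZVP. We set each of these beside the geometry's own level. From B3LYP-D3(BJ)/def2-SVP to B3LYP/6-31G(d)//B3LYP-D3(BJ)/def2-SVP the barrier, counted from the separated molecules, rises by 5.6 kcal/mol; both barriers are in electronic energy in the gas phase. Next, from B3LYP-D3(BJ)/def2-SVP to B3LYP-D3(BJ)/6-31G(d)//B3LYP-D3(BJ)/def2-SVP the barrier, counted from the separated molecules, moves by 1.0 kcal/mol: the two values count as about the same; both barriers are in electronic energy in the gas phase. Then, from B3LYP-D3(BJ)/def2-SVP to M06-2X/def2-TZVP//B3LYP-D3(BJ)/def2-SVP the barrier, counted from the separated molecules, rises by 6.2 kcal/mol; both barriers are in electronic energy in the gas phase.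

Last we add the continuum solvents to the picture. The barrier, counted from the separated molecules, rises by 4.0 kcal/mol on the way from the gas phase into a conductor-like polarizable continuum model of acetonitrile, at B3LYP-D3(BJ)/def2-SVP, in electronic energy, and the barrier, counted from the separated molecules, rises by 3.5 kcal/mol on the way from the gas phase into the SMD (solvation model based on density) continuum model of acetonitrile, at B3LYP-D3(BJ)/def2-SVP, in electronic energy. For the other solvent, the barrier, counted from the separated molecules, rises by 2.2 kcal/mol on the way from the gas phase into a conductor-like polarizable continuum model of toluene, at B3LYP-D3(BJ)/def2-SVP, in electronic energy, and the barrier, counted from the separated molecules, rises by 2.1 kcal/mol on the way from the gas phase into the SMD (solvation model based on density) continuum model of toluene, at B3LYP-D3(BJ)/def2-SVP, in electronic energy.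

Where does the step lead? The step ends with a -51.0 kcal/mol reaction energy at ωB97M-V/def2-TZVP//B3LYP-D3(BJ)/def2-SVP in the gas phase, in electronic energy, between the separate, relaxed molecules of the two sides. The blind forecast of -35.0 kcal/mol for the reaction energy in electronic energy between the separate, relaxed molecules of the two sides at ωB97M-V/def2-TZVP//B3LYP-D3(BJ)/def2-SVP in the gas phase turned out 16.0 kcal/mol too high. The path shows a -45.8 kcal/mol reaction energy at ωB97M-V/def2-TZVP//B3LYP-D3(BJ)/def2-SVP in the gas phase, in electronic energy, between the minima at the two ends of the path. We also have a -43.0 kcal/mol reaction energy at B3LYP-D3(BJ)/def2-SVP in the gas phase, in electronic energy, between the minima at the two ends of the path.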